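`CO/[CH:9]=[CH:4]/[CH:2]=[CH2:8].C[N:5]=[O:1]`

Two bonds have to be made in this step, C8-N5 and C9-O1, and none has to be broken outright. The carbon partner `CO/[CH:9]=[CH:4]/[CH:2]=[CH2:8]` is a chain of four carbons, C8, C2, C4 and C9, drawn with two double bonds, and C9 carries a methoxy group. The other partner `C[N:5]=[O:1]` offers a nitrogen-oxygen double bond with a methyl group on N5. When C8-N5 forms and C9-O1 forms, C8-C2 drops to a single bond, C4-C9 drops to a single bond, N5-O1 drops to a single bond, and C2-C4 rises to a double bond. The outcome is `CO[C@H:9]1[CH:4]=[CH:2][CH2:8][N:5](C)[O:1]1`, a six-membered ring as drawn, in which the methoxy-bearing carbon is joined to the ring oxygen.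

At the saddle point the reacting atoms form a ring of six atoms, and its shape is endo. That saddle point and the minima on both sides of it were optimised at B3LYP-D3(BJ)/def2-SVP in the gas phase; any further level enters as a single point on those structures.

What remains open is a matter of numbers. How high is the barrier at the level of the geometries? What do the other two levels make of the same structures? By how much does each differ from the geometry's own level?

A convention is needed at this point: energies are given in electronic energy at B3LYP-D3(BJ)/def2-SVP in the gas phase, unless something else is named, and a barrier is counted from the separated molecules.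

For the addition of the nitroso partner to the methoxy-substituted chain, the barrier in electronic energy above the separated molecules in the gas phase, always with the saddle point and the minima on both sides as optimised at B3LYP-D3(BJ)/def2-SVP, comes to 2.8 kcal/mol at B3LYP-D3(BJ)/def2-SVP, 6.5 kcal/mol at B3LYP-D3(BJ)/def2-TZVP and 2.6 kcal/mol at PBE0-D3(BJ)/def2-SVP.

The reaction energies deserve a paragraph of their own. The geometry's own level yields a -36.3 kcal/mol reaction energy in electronic energy between the separate, relaxed molecules of the two sides at B3LYP-D3(BJ)/def2-SVP in the gas phase. With the second basis set the calculation has a -29.4 kcal/mol reaction energy in electronic energy between the separate, relaxed molecules of the two sides at B3LYP-D3(BJ)/def2-TZVP//B3LYP-D3(BJ)/def2-SVP in the gas phase. The third level returns a -43.5 kcal/mol reaction energy in electronic energy between the separate, relaxed molecules of the two sides at PBE0-D3(BJ)/def2-SVP//B3LYP-D3(BJ)/def2-SVP in the gas phase.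

The differences against the geometry's own level can now be stated, in the same order of levels and for this one saddle point alone. With the basis set exchanged, going from B3LYP-D3(BJ)/def2-SVP to B3LYP-D3(BJ)/def2-TZVP//B3LYP-D3(BJ)/def2-SVP, in electronic energy in the gas phase, raises the barrier, counted from the separated molecules, by 3.7 kcal/mol. With the other functional in the original basis set, going from B3LYP-D3(BJ)/def2-SVP to PBE0-D3(BJ)/def2-SVP//B3LYP-D3(BJ)/def2-SVP, in electronic energy in the gas phase, moves the barrier, counted from the separated molecules, by 0.1 kcal/mol, which counts as about the same. Outside that comparison, ωB97M-V/def2-TZVP, which benchmarks usually find more accurate, gives this step a barrier of 12.3 kcal/mol and a reaction energy of -37.1 kcal/mol on the same geometries.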